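At the reactant end of the path stands a bridged ketone, `FC(F)(F)[C:9]1=[C:1](C2CC2)[C@@H:3]2CC[C@H:5]1[C:7]2=[O:8]`. Its six-membered ring runs from C1 to C9, on to C5, through two methylene carbons to C3 and back to C1. C3 and C5 are the bridgeheads, and the carbonyl carbon C7 spans them, bonded to each and double-bonded to O8. C1 and C9 are joined by a double bond; C1 carries the cyclopropyl group and C9 the trifluoromethyl group. C7 belongs to two five-membered rings, one through C1 and C9, the other through the two methylene carbons.

The step as drawn is `FC(F)(F)[C:9]1=[C:1](C2CC2)[C@@H:3]2CC[C@H:5]1[C:7]2=[O:8]>>[O+:8]#[C-:7].FC(F)(F)[C:9]1=[CH:5]CC[CH:3]=[C:1]1C1CC1`. As drawn, from left to right, this step is a cheletropic loss of carbon monoxide from a cyclic ketone to a diene.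

Read from the structures, two bonds break, C3-C7 and C5-C7, and C7 departs with O8 as carbon monoxide, drawn with a triple bond between the two atoms. In the remaining six-membered ring, C3-C1 rises to a double bond, C9-C5 rises to a double bond, and C1-C9 drops to a single bond. Both substituents stay where they are, the cyclopropyl group on C1 and the trifluoromethyl group on C9. Open from the drawing alone are the height of the barrier, the place of the transition state along the path and the timing of the two breaks.

For all that comes next, energies are given in electronic energy at B3LYP-D3(BJ)/def2-SVP in the gas phase and a barrier is counted from the minimum at the reactant end of the path, unless something else is named. In the same way, by bond order is meant the Wiberg bond order in the IAO basis.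

C7 is the atom to watch: once 4% of the stretch of the path in which the bonds change lies behind, the electronic energy at B3LYP-D3(BJ)/def2-SVP in the gas phase has come to 10.7 kcal/mol above the minimum at the reactant end of the path; C3-C7 measures 1.64 Å (bond order 0.84), C5-C7 measures 1.63 Å (0.86).

How high is the barrier to the loss of C7 and O8? The calculation finds a 36.7 kcal/mol barrier at B3LYP-D3(BJ)/def2-SVP in the gas phase, in electronic energy, above the minimum at the reactant end of the path. Beside it stands a 39.7 kcal/mol barrier at ωB97M-V/def2-TZVP//B3LYP-D3(BJ)/def2-SVP in the gas phase, in electronic energy, above the minimum at the reactant end of the path.

Where does the transition state lie? 50% of the stretch of the path in which the bonds change lies before the transition state. Judged by how far the bond changes have come at the transition state, 58% on average (under 40% early, over 60% late), the transition state is central; the per cent of the stretch says where it lies on the way, which is another measure.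

Do C3-C7 and C5-C7 change together or one after the other? Along the path C5-C7 and C3-C7 change together. In numbers, C3-C7 is half changed at 44% of the stretch of the path in which the bonds change, and C5-C7 is half changed at 44% of that stretch. At the transition state, C5-C7 and C3-C7 are about equally far along. Along the path the bonds change in one stage.

Beyond the saddle point, attention stays on C7 and its two bonds: once 76% of the stretch of the path in which the bonds change lies behind, the electronic energy at B3LYP-D3(BJ)/def2-SVP in the gas phase has come to 29.9 kcal/mol above the minimum at the reactant end of the path; C3-C7 measures 2.39 Å (bond order 0.14), C5-C7 measures 2.41 Å (0.13).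

From the point at 76% of that stretch the energy has 21.1 kcal/mol yet to fall to the minimum at the product end of the path. The calculation gives an 8.8 kcal/mol reaction energy at B3LYP-D3(BJ)/def2-SVP in the gas phase, in electronic energy, between the minima at the two ends of the path.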